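I start with what is drawn. One molecule is `Br[C:3]#[N+:2][O-:7]`. It is a chain of three reacting atoms: C3, N2 and O7. C3 carries a bromine and is triply bonded to N2. N2 bears the formal positive charge, O7 the negative one. The second molecule is `CC(=O)/[CH:1]=[CH:5]/Cl`. Its double bond runs from C1 to C5. C1 carries the acetyl group. C5 carries the chlorine. The two substituents are drawn trans across that double bond.

Now the product, `CC(=O)[C@H:1]1[O:7][N:2]=[C:3](Br)[C@@H:5]1Cl`. I trace the ring as drawn: C1, O7, N2, C3, C5, back to C1. Five atoms. So two bonds form. C3-C5 is a new bond, carbon to carbon. O7-C1 is a new bond, oxygen to carbon. I commit to that pairing: the oxygen end goes to the carbon next to the acetyl group, the brominated carbon goes to the chlorinated one. C3-N2 drops to a double bond. C5-C1 drops to a single bond. The formal charges on N2 and O7 are gone in the product. Both ring carbons C1 and C5 are now stereocentres, and bromine stays on C3.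

At the saddle point the reacting atoms form a ring of five atoms, and the calculation labels the acetyl carbonyl group s-cis to the reacting C5-C1 double bond. I take that as given and move on.

Next I need energies, and I fix the convention once: the level is B3LYP-D3(BJ)/def2-SVP in the gas phase and the energies are given in electronic energy, unless something else is named; a barrier is counted from the separated molecules. The saddle point and the minima on both sides were optimised there. Every other level is a single point on those geometries.

What is open? How high is the barrier at the geometry's own level? What does each of the other levels give for the same saddle point? By how much does each one differ from the geometry's own level, and in which direction?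

Barriers come before anything else. For this cycloaddition, on the geometries optimised at B3LYP-D3(BJ)/def2-SVP, the saddle point's and those of the minima on both sides, the barrier in electronic energy above the separated molecules in the gas phase comes to 4.2 kcal/mol at B3LYP-D3(BJ)/def2-SVP, 2.1 kcal/mol at B3LYP-D3(BJ)/6-31G(d), 12.2 kcal/mol at M06-2X/def2-TZVP and 6.8 kcal/mol at PBE0-D3(BJ)/def2-TZVP.

Reaction energies get their own look. The geometry's own level yields a reaction energy in electronic energy between the separate, relaxed molecules of the two sides at B3LYP-D3(BJ)/def2-SVP in the gas phase that comes to -46.5 kcal/mol. With the other basis set I find a reaction energy in electronic energy between the separate, relaxed molecules of the two sides at B3LYP-D3(BJ)/6-31G(d)//B3LYP-D3(BJ)/def2-SVP in the gas phase that comes to -51.9 kcal/mol. Then comes a reaction energy in electronic energy between the separate, relaxed molecules of the two sides at M06-2X/def2-TZVP//B3LYP-D3(BJ)/def2-SVP in the gas phase that comes to -49.7 kcal/mol. The remaining single point has a reaction energy in electronic energy between the separate, relaxed molecules of the two sides at PBE0-D3(BJ)/def2-TZVP//B3LYP-D3(BJ)/def2-SVP in the gas phase that comes to -50.6 kcal/mol.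

Now the shifts of the barrier, in the same order of levels. Set against B3LYP-D3(BJ)/def2-SVP, B3LYP-D3(BJ)/6-31G(d)//B3LYP-D3(BJ)/def2-SVP lowers the barrier, counted from the separated molecules, by 2.1 kcal/mol, both in electronic energy in the gas phase. Set against B3LYP-D3(BJ)/def2-SVP, M06-2X/def2-TZVP//B3LYP-D3(BJ)/def2-SVP raises the barrier, counted from the separated molecules, by 8.0 kcal/mol, both in electronic energy in the gas phase. Set against B3LYP-D3(BJ)/def2-SVP, PBE0-D3(BJ)/def2-TZVP//B3LYP-D3(BJ)/def2-SVP raises the barrier, counted from the separated molecules, by 2.6 kcal/mol, both in electronic energy in the gas phase.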